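The groups at the reacting atoms can be read straight off the drawing: `CS[C:1](=[S:6])[O:7][c:2]1cccc(F)c1>>CS[C:1]([S:6][c:2]1cccc(F)c1)=[O:7]`. The step drawn here, read from left to right, is a 1,3 shift of an aryl group from oxygen to sulfur in O-aryl thiono compounds. In the reactant `CS[C:1](=[S:6])[O:7][c:2]1cccc(F)c1`, C1 has three neighbours: a methylthio group on a single bond, S6 on a double bond and O7 on a single bond. O7 is the link between C1 and a benzene ring, which it joins at C2. C2 carries no hydrogen, and each of its two neighbours in the ring carries one. Fluorine stands meta to C2, and the remaining ring carbons carry hydrogen. O7 and S6 both sit on C1, so the ring carbon has a second atom of the same group within reach across C1. At C2, C2-O7 breaks and C2-S6 forms. At C1, C1-S6 drops to a single bond and O7-C1 rises to a double bond. The new compound `CS[C:1](=[O:7])[S:6][c:2]1cccc(F)c1` has O7 as a carbonyl oxygen on C1, and S6 is now the link from C1 to the ring. On geometries from B3LYP-D3(BJ)/def2-SVP throughout: electronic energies in the gas phase, with barriers from the reactant at its lowest located minimum. The barrier of this step: 40.2 kcal/mol at B3LYP/def2-SVP; 40.0 kcal/mol at B3LYP-D3(BJ)/def2-SVP; the move, -0.2 kcal/mol. Eight of ten of the 253 steps of its class computed alike show a move between -0.5 kcal/mol and +0.3 kcal/mol, with a median of -0.2 kcal/mol: this step lies inside that span. In the median the class hardly moves, by -0.2 kcal/mol: what matters is the allowance; for a next step of this class computed alike, add the class's median to its barrier at B3LYP/def2-SVP and allow 0.5 kcal/mol either way for the barrier at B3LYP-D3(BJ)/def2-SVP: of the steps counted, eight of ten or more bear that out. With no median added, this step's two barriers, 40.2 kcal/mol and 40.0 kcal/mol, are 0.2 kcal/mol apart; once the median is added the distance is 0.0 kcal/mol (the sum: 40.0 kcal/mol): within the allowance. This step does not belong to the 253 steps counted.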